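Two molecules are drawn. In `CC(=O)/[CH:4]=[N+:8](/C)[O-:1]`, C4 carries an acetyl group and stands doubly bonded to N8, and N8 carries a methyl group and O1, which bears the formal negative charge. In `N#C/[CH:7]=[CH:3]/C#N`, C7 and C3 are joined by a double bond, and each of them carries one cyano group. The reaction as drawn is `CC(=O)/[CH:4]=[N+:8](/C)[O-:1].N#C/[CH:7]=[CH:3]/C#N>>CC(=O)[C@H:4]1[N:8](C)[O:1][C@@H:3](C#N)[C@@H:7]1C#N`. C4-C7 forms, O1-C3 forms, and a five-membered ring closes that holds O1, N8, C4, C7 and C3. C4-N8 and C7-C3 each drop to a single bond. The step drawn here, read from left to right, is a 1,3-dipolar cycloaddition of a nitrone to an alkene. The transition state has the s-trans arrangement of the carbonyl group on C4.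

From these structures the forecaster reasoned that the oxygen terminus of the nitrone should be nucleophilic. The two cyano groups would make the alkene strongly electrophilic, and the attack of O1 on C3 should be favorable. The forecaster thought that the acetyl group on C4 would draw electron density from the dipole and lower its ability to donate. A barrier a little above that of a simple alkyl nitrone with the same alkene would be the result. For the overall energy, the forecaster reasoned that turning two pi bonds into two sigma bonds should be strongly favorable. Part of that gain should be paid back by the lost conjugation of the acetyl group with the nitrone. The forecaster expected further costs from losing the dipole's own stabilisation and from eclipsing in a five-membered ring with four substituents.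

How high does the saddle point stand? For what comes next, unless something else is named, barriers are counted from the separated molecules and given in electronic energy, in the gas phase, at ωB97M-V/def2-TZVP//B3LYP-D3(BJ)/def2-SVP. Here the calculation gives a 7.3 kcal/mol barrier at ωB97M-V/def2-TZVP//B3LYP-D3(BJ)/def2-SVP in the gas phase, in electronic energy, above the separated molecules. As for the climb, the blind forecast of 15.0 kcal/mol for the barrier in electronic energy above the separated molecules at ωB97M-V/def2-TZVP//B3LYP-D3(BJ)/def2-SVP in the gas phase proved 7.7 kcal/mol too high.

The reactant end of the path holds a second starting point, and the same saddle point carries a 14.8 kcal/mol barrier at ωB97M-V/def2-TZVP//B3LYP-D3(BJ)/def2-SVP in the gas phase, in electronic energy, above the complex of the two partners. How far apart do the two zeros lie? Counted from the complex of the two partners the barrier in electronic energy at B3LYP-D3(BJ)/def2-SVP in the gas phase is 9.4 kcal/mol higher than counted from the separated molecules. One caution: in a basis of this size each partner borrows the other's basis functions once the two are close, which lowers the complex and the transition state by a few kcal/mol against the separated molecules (basis-set superposition).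

Now the level of theory. One set of structures, the saddle point and the minima on both sides as optimised at B3LYP-D3(BJ)/def2-SVP, gives a barrier in electronic energy above the separated molecules in the gas phase of 4.8 kcal/mol at B3LYP-D3(BJ)/def2-SVP, 4.0 kcal/mol at M06-2X/6-31G(d), 8.7 kcal/mol at M06-2X/def2-TZVP, 8.1 kcal/mol at ωB97X-D/6-311+G(d,p) and 7.3 kcal/mol at ωB97M-V/def2-TZVP. Pair by pair, in electronic energy in the gas phase, the change from B3LYP-D3(BJ)/def2-SVP to M06-2X/6-31G(d)//B3LYP-D3(BJ)/def2-SVP moves the barrier, counted from the separated molecules, by 0.8 kcal/mol: the two values count as about the same. In the next pair, in electronic energy in the gas phase, the change from B3LYP-D3(BJ)/def2-SVP to M06-2X/def2-TZVP//B3LYP-D3(BJ)/def2-SVP raises the barrier, counted from the separated molecules, by 3.9 kcal/mol. And in the third pair, in electronic energy in the gas phase, the change from B3LYP-D3(BJ)/def2-SVP to ωB97X-D/6-311+G(d,p)//B3LYP-D3(BJ)/def2-SVP raises the barrier, counted from the separated molecules, by 3.3 kcal/mol.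

There remains the place where the step leads. The step ends with a reaction energy of -29.0 kcal/mol at ωB97M-V/def2-TZVP//B3LYP-D3(BJ)/def2-SVP in the gas phase, in electronic energy, between the separate, relaxed molecules of the two sides. The blind forecast of -29.0 kcal/mol for the reaction energy in electronic energy between the separate, relaxed molecules of the two sides at ωB97M-V/def2-TZVP//B3LYP-D3(BJ)/def2-SVP in the gas phase proved exactly right, which counts as a hit. The path closes with a reaction energy of -21.5 kcal/mol at ωB97M-V/def2-TZVP//B3LYP-D3(BJ)/def2-SVP in the gas phase, in electronic energy, between the minima at the two ends of the path. The calculation adds a reaction energy of -11.7 kcal/mol at B3LYP-D3(BJ)/def2-SVP in the gas phase, in electronic energy, between the minima at the two ends of the path.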